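Student: Which bonds have to be made in `[F:8][C:9][F:6].CCC(C)(C)[C:5]#[CH:2]>>CCC(C)(C)[C:5]1=[CH:2][C@:9]1([F:8])[F:6]`, and how large is the barrier to making them?

Tutor: The bonds to be made are C9-C2 and C9-C5, and both of them start from the same carbon, C9. The step drawn here, read from left to right, is an addition of a singlet carbene to an alkyne (a cyclopropene forms). Take the two molecules in turn. The carbene is difluorocarbene, `[F:8][C:9][F:6]`: its carbon C9 carries the two fluorine atoms F8 and F6 and nothing else, and it is drawn with two bonds and no formal charge. The alkyne is `[CH:2]#[C:5]C(C)(C)CC`, and its triple bond is C2-C5. It is a terminal alkyne: C2 carries one hydrogen atom, and C5 carries a quaternary carbon that has two methyl groups and an ethyl group on it. What is new in the product, `CCC(C)(C)[C:5]1=[CH:2][C:9]1([F:8])[F:6]`, is a three-membered ring of C2, C5 and C9. C2-C5 drops to a double bond inside that ring. C9 now has four single bonds, to F8, F6, C2 and C5, while C2 bears its hydrogen and C5 bears the alkyl group. The two barriers are taken from the separated molecules; one level serves throughout, B3LYP-D3(BJ)/def2-SVP, for geometries and harmonic frequencies too; free energies are for ideal gases at 1 atm each, 298.15 K; in this class two molecules meet at the saddle point. Zero-point energy, thermal enthalpy and entropy all change on the way up; the first two changes, and minus the temperature times the third, make the electronic barrier a free energy of activation. A correction of +11.7 kcal/mol leads from this step's barrier of 4.2 kcal/mol in electronic energy to 15.9 kcal/mol in free energy. Taken alone the entropy term amounts to +11.4 kcal/mol; joining two freely moving molecules into one unit at the saddle point trades translation and rotation for vibration. 94 of this class's steps give a median correction of +11.8 kcal/mol; their middle four fifths span +10.5 kcal/mol to +12.6 kcal/mol; the step told here lies inside that range. Adding 11.8 kcal/mol to the electronic barrier of each of these steps gave the one in free energy to within 1.3 kcal/mol in at least four cases in five: the margin to keep. For this step the sum is 16.0 kcal/mol, the computed barrier 15.9 kcal/mol: a gap of 0.1 kcal/mol, inside the margin.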